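`CC(C)C[C:1]([C:6](C)=[O:2])=[C:5]=[O:9].CO[C:4]#[CH:3]>>CO[c:4]1[o:2][c:6](C)[c:1](CC(C)C)[c:5](=[O:9])[cH:3]1`

`C[C:6](=[O:2])[C:1](c1cccnc1)=[C:5]=[O:9].CO[C:4]#[CH:3]>>CO[c:4]1[o:2][c:6](C)[c:1](-c2cccnc2)[c:5](=[O:9])[cH:3]1`

Each of the two reactions drawn here, read from left to right, is a [4+2] cycloaddition of an alpha-oxoketene with an alkyne to a 4H-pyran-4-one.

The single change between the two structures is the group on C1. The isobutyl member carries a branched four-carbon chain there, attached through its methylene carbon; the 3-pyridyl member carries a pyridine ring, attached through a ring carbon one atom removed from the ring nitrogen. Everything else in the drawings is shared. Each ketene has C1 double-bonded to C5, and C5 double-bonded to O9. C1 also holds an acetyl group, in which C6 carries a methyl group and is double-bonded to O2. The partner in both members is methoxyacetylene, with the methoxy group on C4 and a hydrogen on C3.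

In both members two bonds form: O2-C4 and C5-C3. No bond is drawn as breaking. O2-C6 drops to a single bond, C1-C5 drops to a single bond, C6-C1 rises to a double bond, and C4-C3 goes from a triple bond to a double bond. The ketene supplies O2, C6, C1 and C5 to the new ring, and the alkyne supplies C3 and C4. The varied group sits on C1, which takes on no new partner atom, right next to C5, where C5-C3 forms.

Each product is a six-membered ring with one oxygen in it. In that ring O9 stays on C5 as the ketone oxygen, the methoxy group stays on C4, the methyl group stays on C6, and the varied group stays on C1, between C5 and C6.

No lower barrier is named where the two lie within 1.0 kcal/mol; the geometries come from the gas phase for both media; all barriers here are electronic energies from one level, B3LYP-D3(BJ)/def2-SVP; both members' barriers are counted from the separated molecules.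

The isobutyl member's barrier stands at 7.2 kcal/mol and the 3-pyridyl member's at 5.6 kcal/mol in the gas phase: the two lie 1.6 kcal/mol apart, and the 3-pyridyl member has the lower barrier.

In a conductor-like polarizable continuum model of acetonitrile, the isobutyl member has a barrier of 9.7 kcal/mol and the 3-pyridyl member one of 8.0 kcal/mol: the two lie 1.7 kcal/mol apart, and the 3-pyridyl member has the lower barrier.

The barriers move by +2.5 kcal/mol for the isobutyl member and by +2.4 kcal/mol for the 3-pyridyl member between the gas phase and the conductor-like model of acetonitrile: the gap (the 3-pyridyl member's barrier less the isobutyl member's) goes from -1.6 kcal/mol to -1.7 kcal/mol and so moves by 0.1 kcal/mol.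

Taking the counted pairs of the class together, 299 pairs of 216 reactions, a gap moves by 0.4 kcal/mol in the median where a barrier moves by 2.6 kcal/mol (sizes alone), and by 0.7 kcal/mol or less in eight pairs of ten; counted over the 196 pairs whose gap is called in the gas phase: the same order in the conductor-like model of acetonitrile in 170, the other order in 2, too close to call in 24; this pair is one of those counted.

Turning to a further pair of the class, the gap in the conductor-like model of acetonitrile is estimated as the gap in the gas phase, plus or minus 0.7 kcal/mol in eight cases of ten; the barriers themselves move at least twice as far: 2.6 kcal/mol in the median against 0.4 kcal/mol; these numbers leave aside how near the continuum model comes to the truth.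

For this pair the gap's move is 0.1 kcal/mol: within the 0.7 kcal/mol of eight in ten; the order of the two holds, with the 3-pyridyl member the lower in the gas phase as in the conductor-like model of acetonitrile.

How often such an estimate holds was counted on some computed cases of the class; for further cases it may hold less often.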